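On seeing `CO[C@@H]1[C@H](C=O)[C@H:2]2[CH:3]=[CH:9][C@@H:4]1[C:6](=O)[O:8]2>>O=[C:6]=[O:8].CO[C@@H]1[C@H](C=O)[CH:2]=[CH:3][CH:9]=[CH:4]1`, one would first expect the lactone bridge of the bicycle to leave as carbon dioxide, with both bridge bonds breaking in concert. The step drawn here, read from left to right, is a retro-Diels-Alder loss of carbon dioxide from the bicyclic adduct of a 2-pyrone and an alkene.

The drawing fixes the atoms. A six-membered carbon ring holds C2, C3, C9 and C4, with a double bond between C3 and C9. The ring carbon next to C4 carries the methoxy group, and the ring carbon next to C2 carries the aldehyde group. A two-atom bridge spans the ring: C4 is joined to the carbonyl carbon C6, and C6 is joined through O8 to C2. Neither substituent sits on an atom of the bridge. Two bonds break, C4-C6 and C2-O8. C3-C2 and C4-C9 each rise to a double bond, and C9-C3 drops to a single bond. O8-C6 rises to a double bond in the departing carbon dioxide, which takes C6, O8 and the carbonyl oxygen with it. The six ring atoms stay together as the new ring, and both substituents stay on it.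

The forecaster reasoned that release of a very stable small molecule and conjugation in the new diene would drive the step. The forecaster reasoned that neither group would take part directly in the breaking of the bonds. The forecaster argued that the aldehyde group would ease the barrier somewhat by conjugating with the growing diene (a mistaken premise, since the saturated ring carbon between them rules out that conjugation), and that the methoxy group would have little effect on the carbon-carbon cleavage. The barrier was expected to sit somewhat below that of an unsubstituted bicyclic lactone of this kind. Both bridge bonds should be considerably stretched at the transition state, with significant bonding still left in them. The forecaster reasoned that the step would release its energy mainly once the fragments had separated. The forecaster concluded that the transition state should be central.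

How long are the two bridge bonds in the optimised structures? The bond from the ring to the carbonyl carbon runs from C4-C6 at 1.53 Å at the reactant end of the path to C4-C6 at 1.78 Å at the transition state. The forecast of 2.20 Å for C4-C6 came out 0.42 Å too long. The bond from the ring to the bridge oxygen runs from C2-O8 at 1.45 Å at the reactant end of the path to C2-O8 at 2.20 Å at the transition state. The forecast of 2.10 Å for C2-O8 came out 0.10 Å too short, which counts as a hit.

The next question is how far each bond has changed at the saddle point. The bond orders are of Wiberg's kind, in the IAO basis and the charges are IAO charges, at B3LYP-D3(BJ)/def2-SVP. The two breaking bonds show C4-C6 with a bond order of 0.59 at the transition state and C2-O8 with a bond order of 0.27. C4-C6 has covered 37% of the way to its product bond order, and C2-O8 has covered 71% of the way to its product bond order. The two breaking bonds have made 54% of their change in bond order on average. The blind forecast that the transition state would be central holds: this is a central transition state. The ring carries C4-C9 with a bond order of 1.27 at the transition state, C3-C2 with a bond order of 1.43 and C9-C3 with a bond order of 1.45. The departing fragment has O8-C6 with a bond order of 1.51. Along the path the bonds change in one stage.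

Charges can be read at the same two points of the path. For the bridge oxygen the calculation has O8 with a charge of -0.34 e at the reactant end of the path and O8 with a charge of -0.44 e at the transition state. The carbonyl carbon of the bridge shows C6 with a charge of 0.52 e at the reactant end of the path and C6 with a charge of 0.54 e at the transition state. At one ring end of the bridge stand C4 with a charge of -0.20 e at the reactant end of the path and C4 with a charge of -0.20 e at the transition state. At the other ring end stand C2 with a charge of 0.08 e at the reactant end of the path and C2 with a charge of 0.05 e at the transition state.

What remains is the energy of the step. Unless something else is named, an energy here is an electronic energy at ωB97X-D/def2-TZVP on geometries from B3LYP-D3(BJ)/def2-SVP in the gas phase and a barrier is counted from the minimum at the reactant end of the path. The balance between the two ends comes out as a reaction energy that comes to -10.0 kcal/mol in electronic energy between the minima at the two ends of the path at ωB97X-D/def2-TZVP//B3LYP-D3(BJ)/def2-SVP in the gas phase. For the climb to the saddle point the calculation has a barrier of 37.3 kcal/mol in electronic energy above the minimum at the reactant end of the path at ωB97X-D/def2-TZVP//B3LYP-D3(BJ)/def2-SVP in the gas phase. The blind forecast of 33.0 kcal/mol for the barrier in electronic energy above the minimum at the reactant end of the path at ωB97X-D/def2-TZVP//B3LYP-D3(BJ)/def2-SVP in the gas phase came out 4.3 kcal/mol too low.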